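The nitrone `CC[N+:6](=[CH2:9])[O-:4]` has a bare methylene at C9, bound to N6, and N6 also carries an ethyl group and O4. The reacting ends of this molecule are C9 and O4, with N6 between them, and the formal charges sit on N6 and O4. The alkyne `C[C:5]#[C:1]CC#N` has two different ends: C5 bears a methyl group, and C1 bears a cyanomethyl group, whose cyano group stands one carbon away from the triple bond. Neither alkyne carbon carries a hydrogen.

Which atoms can join? C9 and O4 must each find one alkyne carbon, and there are two ways to pair them. On path 1, `CC[N+:6](=[CH2:9])[O-:4].C[C:5]#[C:1]CC#N>>CC[N:6]1[CH2:9][C:5](C)=[C:1](CC#N)[O:4]1`, the C9-C5 and O4-C1 bonds form. On path 2, `CC[N+:6](=[CH2:9])[O-:4].C[C:5]#[C:1]CC#N>>CC[N:6]1[CH2:9][C:1](CC#N)=[C:5](C)[O:4]1`, the C9-C1 and O4-C5 bonds form. Either way two bonds form, C9-N6 drops to a single bond, and a ring of five atoms closes. C5-C1, a triple bond in the alkyne, is a double bond in both products. The products differ in one respect: in `CC[N:6]1[CH2:9][C:5](C)=[C:1](CC#N)[O:4]1` the methyl group stands on the ring carbon bonded to C9 and the cyanomethyl group on the ring carbon bonded to O4, and in `CCN1CC(CC#N)=C(C)O1` these two groups have changed places.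

Which pairing should come with the lower barrier? The forecaster reasoned that the weakly donating methyl group would raise the electron density at C5, which is probably mistaken, as a methyl group usually raises it at the far alkyne carbon, here C1. The forecaster argued that the supposed rise would make C5 the better acceptor for the carbon end of the dipole, a mistake, since more electron density makes a carbon a better donor. The forecaster thought that the cyano group would pull on C1 through the intervening carbon and leave C1 relatively electron-poor, which would make it the natural partner for the oxygen end; this is probably mistaken too, as such a pull tends to leave the far carbon, C5, the electron-poorer end. On the forecaster's premises, both effects should pair C9 with C5 and O4 with C1. Size was thought to point the same way. The forecaster reasoned that C9 would feel the ethyl group on the neighbouring N6. The forecaster reasoned that the small methyl group should go to the carbon that bonds to C9 and that the longer cyanomethyl chain should go to the carbon that bonds to O4. The forecaster expected that path 1 would have the lower barrier.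

For all that comes next, unless the sentence names something else, read every energy as electronic energy at ωB97M-V/def2-TZVP on geometries from B3LYP-D3(BJ)/def2-SVP in the gas phase and every barrier as measured from the separated molecules. The blind forecast that path 1 would have the lower barrier does not hold: the barrier in electronic energy above the separated molecules at ωB97M-V/def2-TZVP//B3LYP-D3(BJ)/def2-SVP in the gas phase on path 1, 12.7 kcal/mol, and that on path 2, 11.7 kcal/mol, are about the same.

Now the saddle points. The bond orders are of Wiberg's kind, in the IAO basis, at B3LYP-D3(BJ)/def2-SVP. At each of them the reacting atoms form a ring of five atoms, and each has two forming bonds to measure. The optimised structure has C9-C5 at 2.18 Å and O4-C1 at 2.09 Å at the transition state of path 1. Its counterpart has C9-C1 at 2.16 Å and O4-C5 at 2.13 Å at the transition state of path 2. As for the position along the path, the transition state is early in both paths.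

How wide is the gap between the two barriers? The barrier in electronic energy above the separated molecules at ωB97M-V/def2-TZVP//B3LYP-D3(BJ)/def2-SVP in the gas phase of path 2 and that of path 1 lie 1.0 kcal/mol apart, which counts as about the same. On these figures, path 2 and path 1 lie too close to name a winner.

What do the two saddle points show beyond their lengths? The two paths are about the same in the mean share of their change in bond order that the two forming bonds have made and the synchronicity, all at the transition state.

Now the product side, with the two rings and their swapped methyl and cyanomethyl groups. The reaction energy in electronic energy between the separate, relaxed molecules of the two sides at ωB97M-V/def2-TZVP//B3LYP-D3(BJ)/def2-SVP in the gas phase on path 2, -53.3 kcal/mol, is lower than that on path 1, -51.4 kcal/mol.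

The last question is how the two barriers stand at the level of the geometries themselves. The barrier in electronic energy above the separated molecules at B3LYP-D3(BJ)/def2-SVP in the gas phase on path 1, 7.5 kcal/mol, and that on path 2, 6.6 kcal/mol, are about the same.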